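In `CC[S@@:3]([S:9][CH2:8]C)=[O:6]>>C[CH:8]=[S:9].CC[S:3][OH:6]`, an ethyl group and the doubly bonded oxygen O6 sit on S3, whose remaining bond runs to S9. S9 carries C8, which bears a methyl group, H8 and one unnamed hydrogen. S3 is drawn as a stereocentre. As drawn, from left to right, this step is a syn elimination of a thiosulfinate over five centres, giving a thiocarbonyl compound and a sulfenic acid. H8 is the hydrogen that O6 takes up: the C8-H8 bond breaks and the H8-O6 bond forms. The S9-S3 bond breaks, which parts the reactant into two molecules. At the saddle point H8, C8, S9, S3 and O6 form a ring of five atoms. C8-S9 rises to a double bond in the thiocarbonyl compound `C[CH:8]=[S:9]`. S3-O6 drops to a single bond in the sulfenic acid `CC[S:3][OH:6]`, where O6 now bears the former H8. Both barriers are electronic energies in the gas phase, counted from the reactant at its lowest located minimum, on geometries from B3LYP-D3(BJ)/def2-SVP. Between B3LYP/def2-SVP and B3LYP-D3(BJ)/def2-SVP this step's barrier moves by +1.0 kcal/mol: from 16.6 kcal/mol to 17.6 kcal/mol. The median move among 96 steps of its class computed alike is +0.7 kcal/mol; the middle eight tenths reach from +0.1 kcal/mol to +1.9 kcal/mol: this step lies inside that span. The steps scatter around the class's median move, +0.7 kcal/mol, by more than its size, so mind the allowance first; the B3LYP-D3(BJ)/def2-SVP barrier of a next step computed alike is estimated from its B3LYP/def2-SVP barrier by adding the class's median, and 1.2 kcal/mol is the allowance: it held in eight of ten or more of these steps. If nothing is added, this step's barrier at B3LYP/def2-SVP is 1.0 kcal/mol off the one at B3LYP-D3(BJ)/def2-SVP; the sum with the median, 17.3 kcal/mol, is 0.3 kcal/mol off, within the allowance. This step is itself among the 96 steps counted. A basis as small as def2-SVP describes oxidised sulfur poorly. This step's barrier is better taken from ωB97M-V/def2-TZVP, which on the same geometries gives 27.8 kcal/mol.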